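Two bonds have to be made in `C[CH:1]=[N+:6]=[N-:2].COc1ccc([N:5]=[C:4]=[S:8])cc1>>COc1ccc(/[N:5]=[C:4]2/[N:2]=[N:6][C@H:1](C)[S:8]2)cc1`: C1-S8 and N2-C4. Nothing breaks outright as drawn, but C1-N6 drops to a single bond and S8-C4 drops to a single bond.

As drawn, from left to right, this step is a 1,3-dipolar cycloaddition of a diazo compound to an isothiocyanate. This way round at the carbon-sulfur double bond is one of several ways in which these two partners could add: at either double bond of the isothiocyanate group, and either way round at each; calculation alone does not settle which way such partners take in an experiment.

Now meet the two molecules: partner A is `C[CH:1]=[N+:6]=[N-:2]`, which bears C1, N2 and N6, and partner B is `COc1ccc([N:5]=[C:4]=[S:8])cc1`, which bears C4, N5 and S8. What sits on the reacting atoms? C1 carries a methyl group and one hydrogen. N5 carries a benzene ring with a methoxy group in the para position. You count a five-membered ring in the product, `COc1ccc(/[N:5]=[C:4]2/[N:2]=[N:6][C@H:1](C)[S:8]2)cc1`. N5 stands outside that ring, on C4.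

So what do you need to ask? Does the path stop at an intermediate? How far have the bonds come at the transition state? Which partner gives electrons to the other? How high is the climb, and where does the step end?

Take the path: in the calculation, the path runs in one stage. How long are the new bonds at the transition state? The optimised structure has C1-S8 at 2.57 Å and N2-C4 at 2.02 Å at the transition state. For comparison, the product has C1-S8 measuring 1.84 Å at the product end of the path and N2-C4 measuring 1.44 Å.

One convention for what comes next: by bond order is meant the Wiberg bond order in the IAO basis, by charge the IAO charge, at B3LYP-D3(BJ)/def2-SVP. How far has each new bond come? C1-S8 has made 30% of its change in bond order at the transition state, and N2-C4 has made 38% of its change in bond order. And C1-N6 and S8-C4, the two bonds drawn double on the left? The saddle point holds a bond order of 1.38 for C1-N6 and a bond order of 1.53 for S8-C4. Where does all this put the transition state between reactants and product? The two forming bonds have made 34% of their change in bond order on average, and the saddle point is early.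

Which partner gives electrons, then? Look at the frontier orbitals: the gap from the HOMO of partner A to the LUMO of partner B at B3LYP-D3(BJ)/def2-SVP, 4.7 eV, and the gap from the HOMO of partner B to the LUMO of partner A at B3LYP-D3(BJ)/def2-SVP, 4.7 eV, are about the same. Now follow the charge itself: partner A has given up 0.23 e of charge at the transition state, and partner B has taken up 0.23 e of charge at the transition state.

How high is the climb? For the energies, here the level is M06-2X/def2-TZVP//B3LYP-D3(BJ)/def2-SVP in the gas phase, energies are told in electronic energy and a barrier is measured from the complex of the two partners, save where something else is named. The climb to the saddle point comes out as a 24.6 kcal/mol barrier at M06-2X/def2-TZVP//B3LYP-D3(BJ)/def2-SVP in the gas phase, in electronic energy, above the complex of the two partners. And where does the step end? The calculation places its end at a reaction energy of -14.5 kcal/mol at M06-2X/def2-TZVP//B3LYP-D3(BJ)/def2-SVP in the gas phase, in electronic energy, between the minima at the two ends of the path.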